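`[H]/N=[C:8]1\[N:3]=[CH:1]C\[C:6]1=N/[H]`

The forecaster thought first of a ring contraction. The forecaster pictured C6 giving up its place on C8 and taking a new one on C1, with N3 as the bridge between the two.

What do the drawn structures show? The reactant `[H]/N=[C:8]1\[N:3]=[CH:1]C\[C:6]1=N/[H]` is a five-membered ring made of C8, N3, C1, a methylene carbon and C6, with an exocyclic imino group on C8 and another on C6. The product `[H]/N=[C:6]1\C[CH:1]1[N:3]=[C:8]=N` has a three-membered ring made of C6, the methylene carbon and C1. C6 keeps its exocyclic imino group, and C1 bears N3, from which a chain runs on through C8 to the terminal nitrogen. Between the two pictures C6-C1 forms and C8-C6 breaks. The whole change reads `[H]/N=[C:8]1\[N:3]=[CH:1]C\[C:6]1=N/[H]>>[H]/N=[C:6]1\C[CH:1]1[N:3]=[C:8]=N`.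

How would the transition state look, judged from the structures alone? The forecaster reasoned that such a shift of a carbon atom has no easy orbital match. It reasoned that C6 would be bound weakly to C8 and to C1 at once. The imino group on C6 was expected to help by spreading the developing radical character onto its nitrogen, and the nitrogens around C8 were expected to steady the other fragment. Neither effect, the forecaster argued, would remove the cost of loosening a carbon-carbon bond. Both partial bonds were expected to be stretched to a like degree, with the forming one guessed somewhat longer than the breaking one. The guess for the position of the transition state was central.

How high would the barrier be? The forecaster thought that the small ring with its exocyclic double bond would be costlier than the five-membered ring, so that the step should run uphill. It reasoned that the barrier should be the one typical of thermal carbon shifts of this kind into a small ring.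

The RGD1 data set reports no path followed from this saddle point at a DFT level; it assigned the saddle point to this reaction with a trained classifier. The saddle point and the energies are the set's: electronic energies at B3LYP-D3/TZVP in the gas phase, each side as the set optimised it. Ours, at B3LYP-D3(BJ)/def2-SVP on the set's geometries, are the bond orders (Wiberg, IAO basis) and the IAO charges.

Where do the reacting atoms stand at the saddle point? C6, C1, N3 and C8 form a ring of four atoms there. In the optimised structure the new bond appears with C6-C1 measuring 1.84 Å at the transition state. On this forming bond, the forecast of 2.15 Å for C6-C1 was 0.31 Å too long. The old bond has C8-C6 measuring 2.07 Å. The forecast of 2.05 Å for C8-C6 was 0.02 Å too short, which counts as a hit.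

How far has each bond changed? The bond orders show a C6-C1 bond order of 0.50 and a C8-C6 bond order of 0.33. As shares of the whole change, C6-C1 has made 53% of its change in bond order, and C8-C6 has made 67% of its change in bond order. The two bonds to N3 carry a C8-N3 bond order of 1.50 and a C1-N3 bond order of 1.28. On average the two forming and breaking bonds stand at 60% of their change in bond order. As to where the saddle point lies between the two sides, the blind forecast that the transition state would be central does not hold: the saddle point is late.

What does the product side cost? The two optimised sides differ by a reaction energy that comes to 33.0 kcal/mol. For the way back the data set has a reverse barrier of 62.0 kcal/mol above the product.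

How high is the climb itself? The calculation gives a barrier of 95.0 kcal/mol above the reactant. Concerning this height, the blind forecast of 48.0 kcal/mol for the barrier was 47.0 kcal/mol too low.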